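`C(=O)([N:9]1[CH2:7][CH2:2][C@H:8]([C@@H:1]([c:4]2[cH:5]cccc2)[CH2:6]1)[NH:3]C)c1cc(cc(c1)C(F)(F)F)C(F)(F)F`

I start with the groups beside the ring. A phenyl ring hangs on C1 through C4. A methylamino group hangs on C8 through N3, and N3 carries a methyl group and one hydrogen. A bis(trifluoromethyl)benzoyl group hangs on N9 through its carbonyl carbon.

`C(=O)([N:9]1[CH2:7][CH2:2][C@H:8]([C@@H:1]([c:4]2[cH:5]cccc2)[CH2:6]1)[NH:3]C)c1cc(cc(c1)C(F)(F)F)C(F)(F)F`

Start and end are drawn alike. No bond forms or breaks. I read the moving part off the drawing: it is the ring C2-C7-N9-C6-C1-C8. C1 and C8 are bonded neighbours, and N9 sits across the ring from C8.

The motion is a piperidine ring passing out of its chair.

I look at the two ring neighbours and their groups. C4 on C1 is axial and N3 on C8 is equatorial in the starting chair. The path starts from this chair, which need not be the lower one. I need one source for every value.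

Behind both energies and geometries stands a neural network potential, OrbMol v2.

The forecaster read the amide on N9 as holding the nitrogen nearly flat, which eased the torsions around C6 and C7 and made the ring a little easier to distort than plain cyclohexane. It saw the phenyl C4 pressing on the axial hydrogens at C7 and C2, mistakenly for C7, whose axial hydrogen lies on the opposite face, and it judged that the boat-like form would let C4 swing pseudo-equatorial and recover part of that strain. It took the gauche contact between N3 and the phenyl as likely to persist or ease a little, and it allowed for a small attraction between the methylamino hydrogen and the phenyl face being partly lost. It set the bis(trifluoromethyl)benzoyl group aside as far away, acting mainly through the amide plane. It therefore placed the boat-like form above the start by less than in the parent ring, and the barrier slightly under the parent value, because the axial strain was partly released on the way up.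

Now I follow the calculated path. The two minima are a chair and a boat-like form.

Counting starts at the starting minimum, in gas-phase electronic energy.

The path climbs over a barrier of 6.4 kcal/mol.

The path began from a single initial conformer.

The end lies 5.3 kcal/mol above the start. From the end, the path gives 1.1 kcal/mol for the reverse step.

The potential imitates ωB97M-V with def2-TZVPD.

I check the amide next. The angle sum at N9 goes from about 360° in the chair to 359° in the transition state and to about 360° in the boat-like form. Then I watch the substituents. The group joined through C1-C4 turns as well.

I hold the forecast against these values. On the barrier the forecaster said 9.0 kcal/mol, which is 2.6 kcal/mol too high. The guess of 3.5 kcal/mol for end minus start turned out 1.8 kcal/mol too low.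

The step ends short of the opposite chair, which was left out.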